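`C[C@]1(S(C)(=O)=O)C[C@H:1]2[CH:6]=[N:5][C@:7]1(C)[N:3]=[N:8]2>>C[C@]1(S(C)(=O)=O)C[CH:1]=[CH:6][N:5]=[C:7]1C.[N:8]#[N:3]`

`CC1(C)C[C@H:1]2[CH:6]=[N:5][C@:7]1(C)[N:3]=[N:8]2>>CC1(C)C[CH:1]=[CH:6][N:5]=[C:7]1C.[N:8]#[N:3]`

The two reactions shown share their class: either one, taken from left to right as drawn, is a retro-Diels-Alder loss of dinitrogen from the bridged adduct of an azine and an alkene or allene.

The methylsulfonyl member and the methyl member share one bridged skeleton and one set of bond changes. On the left-hand side of each stands a single bicyclic molecule, and on the right-hand side stand two molecules: a six-membered ring holding one nitrogen atom, and dinitrogen. On the left-hand side, C1 and C7 are the bridgeheads. One bridge between them runs through N3 and N8, one through C6 and N5, and one through a methylene carbon and a quaternary carbon. The C7-N3 and N8-C1 bonds are gone on the right-hand side. C7-N5 rises to a double bond, C1-C6 rises to a double bond, and C6-N5 drops to a single bond. N3-N8, a double bond on the left-hand side, is the triple bond of dinitrogen on the right-hand side. The one group that is changed stands on the quaternary carbon, which is bonded to C7 and to the methylene carbon and carries a methyl group in both members. Its other substituent is the methylsulfonyl group in the methylsulfonyl member and a further methyl group in the methyl member. On both sides of each reaction, that group sits on this carbon, next to C7, an atom whose bonds change.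

The same structures, optimised at B3LYP-D3(BJ)/def2-SVP, are used for both kinds of energy, and the harmonic frequencies come from that level; lower means further towards the negative; at 1.0 kcal/mol or less apart, two reaction energies are too close to call; right-hand side less left-hand side, taken between the separate, relaxed molecules of the two sides: that is either member's reaction energy; the level B3LYP-D3(BJ)/def2-SVP and the gas phase are common to the four reaction energies; the zero-point-corrected energy of a molecule is its electronic energy together with what its harmonic vibrations hold at absolute zero.

The methylsulfonyl member has a reaction energy of -35.3 kcal/mol in electronic energy, the methyl member one of -31.9 kcal/mol; the two differ by 3.4 kcal/mol, with the methylsulfonyl member the lower.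

In the zero-point-corrected energy the reaction energy of the methylsulfonyl member is -39.3 kcal/mol and that of the methyl member -35.9 kcal/mol; the two differ by 3.4 kcal/mol, with the methylsulfonyl member the lower.

Subtracting the methylsulfonyl member's reaction energy from the methyl member's gives the energy of a formal exchange: the methyl member's reaction forwards, the methylsulfonyl member's backwards.

On going from electronic energy to the zero-point-corrected energy the reaction energy of the methylsulfonyl member shifts by -4.0 kcal/mol, the one of the methyl member by -4.0 kcal/mol; the difference is +3.4 kcal/mol both times: unchanged to the tenth.

For this class the count runs over 416 pairs, which draw on 385 reactions: this change of the kind of energy shifts a reaction energy by 4.1 kcal/mol and the difference within a pair by 0.1 kcal/mol, median sizes; in eight pairs out of ten the difference changes by at most 0.2 kcal/mol; ranking is possible in electronic energy for 191 pairs: in the zero-point-corrected energy the ranking comes out the same in 183, opposite in none, too close to call in 8; this pair is one of the pairs counted for the class.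

If a pair is a new one of this class, carry the difference in electronic energy over unchanged; eight times out of ten the difference in the zero-point-corrected energy lies within 0.2 kcal/mol of that; of the 191 ranked pairs the ranking survives in 183; a difference changes by 0.1 kcal/mol in the median, a reaction energy on its own shifts by 4.1 kcal/mol: at least twice as much; whether the harmonic treatment is right in itself, these counts do not say.

The rule holds exactly here: the difference is the same to the tenth at both settings; in electronic energy as in the zero-point-corrected energy, the lower reaction energy belongs to the methylsulfonyl member.

How often such an estimate holds was counted on some computed cases of the class; for further cases it may hold less often.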